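Notes to self on what "the barrier" of this cycloaddition means. Start from the drawings. The diene `[CH2:7]=[CH:9][CH:3]=[CH2:5]` carries nothing but hydrogens on its four carbons, with C7 and C5 as the methylene ends and C9 and C3 inside. The other partner, `C/[CH:1]=[CH:4]/C=O`, has a methyl group on C1 and the aldehyde group on C4. Two new bonds appear in the product `C[C@H:1]1[CH2:7][CH:9]=[CH:3][CH2:5][C@@H:4]1C=O`: C7-C1 forms and C5-C4 forms. C9-C3 rises to a double bond. C7-C9 drops to a single bond, C3-C5 drops to a single bond and C1-C4 drops to a single bond. The product ring is a cyclohexene with methyl and aldehyde on neighbouring carbons. The path treated is the endo one, with the aldehyde's carbonyl group s-cis to the C1-C4 double bond, and the reacting atoms form a ring of six atoms at the saddle point.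

Before any number, the blind reasoning. The forecaster reasoned that the aldehyde group makes the alkene partner react more easily than a plain alkene would. It thought that the methyl group on the other alkene carbon should push the barrier back up somewhat. The forecaster judged the net effect of the endo, s-cis arrangement on the barrier to be small, so it expected a value typical of simple cycloadditions of this type. For the reaction energy, the forecaster argued that trading two pi bonds for two sigma bonds should release a lot of energy. It thought that the adjacent methyl and aldehyde groups in the product would take a bit of that release away.

Convention for everything below: barriers are counted from the separated molecules; unless something else is named they are given in electronic energy, in the gas phase, at ωB97M-V/def2-TZVP//B3LYP-D3(BJ)/def2-SVP. For the saddle point the calculation gives a barrier in electronic energy above the separated molecules at ωB97M-V/def2-TZVP//B3LYP-D3(BJ)/def2-SVP in the gas phase that comes to 19.2 kcal/mol. On that quantity, the blind forecast of 20.0 kcal/mol for the barrier in electronic energy above the separated molecules at ωB97M-V/def2-TZVP//B3LYP-D3(BJ)/def2-SVP in the gas phase was 0.8 kcal/mol too high, which counts as a hit. Across the whole step it finds a -42.2 kcal/mol reaction energy in electronic energy between the separate, relaxed molecules of the two sides at ωB97M-V/def2-TZVP//B3LYP-D3(BJ)/def2-SVP in the gas phase. The blind forecast of -38.0 kcal/mol for the reaction energy in electronic energy between the separate, relaxed molecules of the two sides at ωB97M-V/def2-TZVP//B3LYP-D3(BJ)/def2-SVP in the gas phase was 4.2 kcal/mol too high.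

Now the same saddle point quoted otherwise. Starting point of the count: taking the two partners already associated, the computed result is a barrier in electronic energy above the complex of the two partners at ωB97M-V/def2-TZVP//B3LYP-D3(BJ)/def2-SVP in the gas phase that comes to 18.5 kcal/mol.

Then the level of theory, geometries untouched: keeping the structures of the saddle point and of the minima on both sides as B3LYP-D3(BJ)/def2-SVP gave them, the barrier in electronic energy above the separated molecules in the gas phase is 12.5 kcal/mol at B3LYP-D3(BJ)/def2-SVP, 16.9 kcal/mol at B3LYP-D3(BJ)/def2-TZVP, 18.0 kcal/mol at M06-2X/def2-TZVP, 20.3 kcal/mol at ωB97X-D/def2-TZVP and 19.2 kcal/mol at ωB97M-V/def2-TZVP. The shifts against the geometry's own level come next. With the triple-zeta basis alone, set against B3LYP-D3(BJ)/def2-SVP, B3LYP-D3(BJ)/def2-TZVP//B3LYP-D3(BJ)/def2-SVP raises the barrier, counted from the separated molecules, by 4.3 kcal/mol, both in electronic energy in the gas phase. Changing the functional as well, set against B3LYP-D3(BJ)/def2-SVP, M06-2X/def2-TZVP//B3LYP-D3(BJ)/def2-SVP raises the barrier, counted from the separated molecules, by 5.5 kcal/mol, both in electronic energy in the gas phase. And finally, set against B3LYP-D3(BJ)/def2-SVP, ωB97X-D/def2-TZVP//B3LYP-D3(BJ)/def2-SVP raises the barrier, counted from the separated molecules, by 7.7 kcal/mol, both in electronic energy in the gas phase.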